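A: The forecaster had the structures, the bonds that change, the level, the medium and the question in front of it, and it saw no number of the calculation. The step it looked at is `CC[C:8]1=[C:5](C(F)(F)F)[O:9][C:2](=[O:1])[C:6]1=[O:4]>>CC[C:8]([C:5](C(F)(F)F)=[O:9])=[C:6]=[O:4].[C-:2]#[O+:1]`.
B: What do we call that?
A: As drawn, from left to right, this step is a loss of carbon monoxide from a furan-2,3-dione to an alpha-oxoketene.
B: What can anyone read off the drawing before any reasoning starts?
A: The reactant is a five-membered ring holding one oxygen and four carbons. C8 bears the ethyl group, C5 bears the trifluoromethyl group, and C6 is a ketone carbon with O4 on it. C2 is bonded to O9 and C6 and carries O1. Two bonds break, O9-C2 and C2-C6, and C2 leaves with O1 as carbon monoxide. C6-C8 rises to a double bond, which makes the ketene. O9-C5 rises to a double bond, C2-O1 rises to a triple bond, and C8-C5 drops to a single bond. The product side holds two molecules, the ketene with its ketone group and carbon monoxide.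
B: What did the forecaster make of the two breaking bonds?
A: The forecaster reasoned that C2-C6 would be weak, with both of its carbons electron-poor and repelling each other through their dipoles. It expected that bond to stretch furthest. It argued that O9-C2 would keep partial ester conjugation. That bond was expected to be only moderately stretched at the transition state.
B: And the two substituents on the ring?
A: The forecaster assumed that the ethyl and trifluoromethyl groups would change the picture little.
B: What height did that leave for the barrier?
A: The forecaster judged that it would be the barrier of a thermal loss of carbon monoxide from a five-membered dione.
B: And the overall look of the transition state?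
A: The forecaster concluded that the transition state would be central, with the carbon-carbon bond far along and the carbon-oxygen bond only moderately stretched.
B: Now the calculation. Does this step have a saddle point at all?
A: The optimised structure has a single imaginary frequency of 252i cm-1.
B: Take the carbon-oxygen bond to begin with.
A: The ring oxygen's bond to C2 goes from O9-C2 at 1.39 Å at the reactant end of the path to O9-C2 at 2.12 Å at the transition state. The forecast of 1.62 Å for O9-C2 was 0.50 Å too short.
B: And the bond between the two carbonyl carbons?
A: Here the calculation has C2-C6 at 1.56 Å at the reactant end of the path and then C2-C6 at 2.05 Å at the transition state. The forecast of 2.05 Å for C2-C6 was exactly right, which counts as a hit.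
B: How does the imaginary mode share out that stretching?
A: O9-C2 makes up 33% of the stretching of the two breaking bonds in the imaginary mode, and C2-C6 makes up 67% of the stretching of the two breaking bonds in the imaginary mode.
B: Lengths are one measure. What is the other?
A: From here on, charges are IAO charges and bond orders are Wiberg bond orders in the IAO basis, at B3LYP-D3(BJ)/def2-SVP. The bond order of C2-C6 at the transition state, 0.38, is larger than that of O9-C2, 0.21.
B: What about the bonds of the ring that stay?
A: Around the ring the structure shows an O9-C5 bond order of 1.61 at the transition state, a C8-C5 bond order of 1.23 and a C6-C8 bond order of 1.39. The two exocyclic carbonyl groups show a C2-O1 bond order of 2.42 and a C6-O4 bond order of 1.95.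
B: How far has each breaking bond come?
A: O9-C2 has made 79% of its change in bond order, and C2-C6 has made 57% of its change in bond order. At the transition state, C2-C6 is less advanced than O9-C2. The structure has a synchronicity of 0.84 at the transition state. The two breaking bonds have made 68% of their change in bond order on average at the transition state. The blind forecast that the transition state would be central does not hold: this is a late transition state.
B: Does the path fall into separate stages?
A: Along the path the bonds change in one stage, and along the path O9-C2 changes before C2-C6.
B: That leaves the energy. On what footing do we count it?
A: For this step, energies are given in electronic energy at B3LYP-D3(BJ)/def2-TZVP//B3LYP-D3(BJ)/def2-SVP in the gas phase, unless something else is named, and a barrier is counted from the reactant at its lowest located minimum.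
B: Where do the two product molecules lie?
A: The two sides are separated by a 10.8 kcal/mol reaction energy in electronic energy between the separate, relaxed molecules of the two sides at B3LYP-D3(BJ)/def2-TZVP//B3LYP-D3(BJ)/def2-SVP in the gas phase.
B: And the climb to the transition state?
A: For that climb the calculation has a barrier in electronic energy above the reactant at its lowest located minimum at B3LYP-D3(BJ)/def2-TZVP//B3LYP-D3(BJ)/def2-SVP in the gas phase that comes to 24.9 kcal/mol. The blind forecast of 33.0 kcal/mol for the barrier in electronic energy above the reactant at its lowest located minimum at B3LYP-D3(BJ)/def2-TZVP//B3LYP-D3(BJ)/def2-SVP in the gas phase was 8.1 kcal/mol too high.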